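Which bonds have to change in `C/[C:5]([CH3:7])=[CH:9]/[CH:1]=[N:6]/c1cccc(Cl)c1>>C[C:5](=[CH2:7])/[CH:9]=[CH:1]\[NH:6]c1cccc(Cl)c1`, and what stands on each side?

H7-C7 is the bond that breaks and H7-N6 is the bond that forms. As drawn, from left to right, this step is a [1,5] sigmatropic shift of hydrogen from a methyl group, cis to the imine carbon and facing the lone pair of nitrogen, to the nitrogen of a 1-azadiene, giving a dienamine. On the left stands an unsaturated imine. N6 is double-bonded to C1 and carries a phenyl ring with a chlorine meta to the nitrogen. C1 is joined by a single bond to C9, and C9 is double-bonded to C5. C1 and C9 each carry one hydrogen. C5 bears two methyl groups, and C7 is the carbon of one of them. The imine double bond is drawn trans, with C9 and the phenyl ring on opposite sides. On the right stands the dienamine. H7 passes from C7 to N6, and N6 then bears the former H7, C1 and the phenyl ring through three single bonds. C7 starts with three hydrogens and ends with two, as a methylene end. C7-C5 rises to a double bond, and C5-C9 drops to a single bond. C9-C1 rises to a double bond, and C1-N6 drops to a single bond. The new C9-C1 double bond is drawn cis, with C5 and N6 on the same side.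

The energies are electronic, in the gas phase; by reaction energy is meant the difference between the reactant and the product, each at its lowest located minimum; both levels are run on one set of geometries, from B3LYP-D3(BJ)/def2-SVP. The reaction energy of this step is 1.3 kcal/mol at M06-2X/def2-TZVP, 2.5 kcal/mol at ωB97M-V/def2-TZVP, a shift of +1.2 kcal/mol. For this class (71 counted steps), the same change of level shifts the reaction energy by +1.1 kcal/mol in the median, by +0.7 kcal/mol to +1.4 kcal/mol in eight of ten; among those counted, this step lies inside that span. On a further step of the class, add 1.1 kcal/mol to its reaction energy at M06-2X/def2-TZVP to estimate the one at ωB97M-V/def2-TZVP, allowing 0.4 kcal/mol, that span's farthest reach from its median; the margin tells how well the one level can stand in for the other in this class, not how accurate either is. This step by the rule: 1.3 kcal/mol plus 1.1 kcal/mol comes to 2.4 kcal/mol, against 2.5 kcal/mol at ωB97M-V/def2-TZVP, a gap of 0.1 kcal/mol, inside the margin.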